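Which bonds have to be made and broken in `C[S@:8](=[O:2])[CH2:7][CH2:3]c1ccncc1>>C[S:8][OH:2].c1cc([CH:3]=[CH2:7])ccn1`, and how high is the barrier of this step?

The new bond H3-O2 forms, while H3-C3 breaks and C7-S8 breaks. As drawn, from left to right, this step is a sulfoxide syn elimination.

Let us start with the reactant, `C[S@:8](=[O:2])[CH2:7][CH2:3]c1ccncc1`. S8 is the sulfoxide sulfur: it carries a methyl group, the oxygen O2 and the methylene carbon C7, and it is drawn as a stereocentre. C7 is joined to C3, a second methylene carbon. C3 bears H3 and the pyridine ring, attached through the ring carbon opposite the ring nitrogen. The hydrogen that O2 receives is H3, from C3, and the sulfur parts from C7.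

The step gives two molecules, `C[S:8][OH:2]` and `[CH2:7]=[CH:3]c1ccncc1`. In the first, O2-S8 drops to a single bond, O2 now bears the former H3, and S8 bears the methyl group and O2. In the second, C3-C7 rises to a double bond, with C7 as a methylene end and C3 bearing the ring.

Electronic energies in the gas phase, barriers from the reactant at its lowest located minimum; both levels on geometries from B3LYP-D3(BJ)/def2-SVP. This step's barrier is 21.8 kcal/mol at B3LYP/def2-SVP and 22.6 kcal/mol at B3LYP-D3(BJ)/def2-SVP: it moves by +0.8 kcal/mol. Among the 121 steps of its class computed alike the median move is +1.0 kcal/mol; between +0.1 kcal/mol and +2.1 kcal/mol lie eight of ten: this step lies inside that span. The class's median move, +1.0 kcal/mol, is smaller than the allowance, so it is the allowance that counts; for a next step computed alike expect the barrier at B3LYP-D3(BJ)/def2-SVP within 1.1 kcal/mol of its barrier at B3LYP/def2-SVP plus the class's median: in the class itself that held for eight of ten or more of the steps. If nothing is added, this step's barrier at B3LYP/def2-SVP is 0.8 kcal/mol off the one at B3LYP-D3(BJ)/def2-SVP; adding the median gives 22.8 kcal/mol and leaves 0.2 kcal/mol: within the allowance. This step is one of the 121 steps counted. This step's barrier is better taken from ωB97M-V/def2-TZVP, which on the same geometries gives 33.1 kcal/mol.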